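`C/[N:2]=[C:4](\N)[N:9](O)[C:6](C)=O`

The bond to be made, C6-N2, and the bond to be broken, N9-C6, carry their labels in the reaction `C/[N:2]=[C:4](\N)[N:9](O)[C:6](C)=O>>C[N:2]([C:6](C)=O)/[C:4](N)=[N:9]/O`. Sorted by what happens to the bonds, this step stands with steps that start from one molecule, from two public data sets, recomputed alike, in which likewise a carbon-nitrogen bond forms, a carbon-nitrogen bond breaks, a carbon-nitrogen single bond becomes a double bond and a carbon-nitrogen double bond becomes a single bond. Of a structure only the changing bonds, and which of them have an atom in common, decide on membership; 9 non-hydrogen atoms is the largest member's size. The reactant is a guanidine with three different nitrogens on its central carbon C4: N2, joined to C4 by a double bond and bearing a methyl group; an amino group; and N9, joined to C4 by a single bond. N9 carries a hydroxyl group and an acetyl group, and C6 is the carbonyl carbon of that acetyl group, with its oxygen and a methyl group as further neighbours. N2 and N9 are separated by C4 alone, and the carbon C6 that N9 gives up is taken on by N2 across that one atom. N9-C4 rises to a double bond and C4-N2 drops to a single bond. At the saddle point the reacting atoms N2, C4, N9 and C6 form a ring of four atoms. The product is an isomeric guanidine: N2 now bears both the methyl and the acetyl group, and N9 bears the hydroxyl group alone. Electronic energies in the gas phase, barriers from the minimum at the reactant end of the path; both levels on geometries from B3LYP-D3(BJ)/def2-SVP. This step's barrier reads 23.0 kcal/mol at B3LYP/def2-SVP and 22.7 kcal/mol at B3LYP-D3(BJ)/def2-SVP, a move by -0.3 kcal/mol. The 83 steps of its class computed alike show 0.0 kcal/mol in the median for that change, eight of ten between -0.8 kcal/mol and +0.7 kcal/mol: this step lies inside that span. In the median the class hardly moves, by 0.0 kcal/mol: what matters is the allowance; for a next step of this class computed alike, add the class's median to its barrier at B3LYP/def2-SVP and allow 0.8 kcal/mol either way for the barrier at B3LYP-D3(BJ)/def2-SVP: of the steps counted, eight of ten or more bear that out. This step's own barriers, 23.0 kcal/mol at B3LYP/def2-SVP and 22.7 kcal/mol at B3LYP-D3(BJ)/def2-SVP, differ by 0.3 kcal/mol; adding the median gives 23.0 kcal/mol and leaves 0.3 kcal/mol: within the allowance. This step is itself among the 83 steps counted.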